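Start with what sits on each reacting atom. The small partner, `[CH:3]#[N+:6][NH-:9]`, is the parent nitrile imine: C3 at one end carries a hydrogen, N9 at the other end carries a hydrogen, and N6 stands between them. As drawn, N6 has the formal positive charge and N9 the formal negative one. The other partner, `Fc1ccc([C:8]#[CH:4])cc1`, is a terminal alkyne. Its C8 bears the fluorophenyl ring, with the fluorine on the ring carbon opposite the triple bond, and its C4 bears a hydrogen.

The dipole has two different ends and the triple bond has two different ends. That allows two ways of joining them. Both ways form two bonds and close a pyrazole ring of five atoms. They differ in which end meets which.

In the path named substituted carbon at carbon, C3 bonds to C8 and N9 bonds to C4: `[CH:3]#[N+:6][NH-:9].Fc1ccc([C:8]#[CH:4])cc1>>Fc1ccc(-[c:8]2[cH:3][n:6][nH:9][cH:4]2)cc1`. The aryl group ends up on a ring carbon with a ring carbon on each side, in `Fc1ccc(-[c:8]2[cH:3][n:6][nH:9][cH:4]2)cc1`. In the path named substituted carbon at nitrogen, C3 bonds to C4 and N9 bonds to C8: `[CH:3]#[N+:6][NH-:9].Fc1ccc([C:8]#[CH:4])cc1>>Fc1ccc(-[c:8]2[nH:9][n:6][cH:3][cH:4]2)cc1`. Here the aryl group ends up on the ring carbon next to N9, which keeps its hydrogen, in `Fc1ccc(-c2ccn[nH]2)cc1`.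

Which orientation should have the lower barrier, going by the structures alone? The forecaster reasoned that the aryl group would polarise the triple bond and give C4 the larger coefficient in the low-lying empty orbital. It thought that C3 would be the more nucleophilic end of the dipole, with the larger coefficient in the filled frontier orbital. The forecaster expected that this interaction would pair C3 with C4 and leave N9 to bond to C8. It reasoned that the slender nitrogen end would tolerate the nearby aryl ring better than the carbon end would. The forecaster expected that the substituted carbon at nitrogen path would have the lower barrier. It guessed a size for the gap between the two barriers as well.

What follows is electronic energy at ωB97M-V/def2-TZVP on geometries from B3LYP-D3(BJ)/def2-SVP in the gas phase wherever nothing else is named, with each barrier counted from the separated molecules. The blind forecast that the substituted carbon at nitrogen path would have the lower barrier holds: the barrier in electronic energy above the separated molecules at ωB97M-V/def2-TZVP//B3LYP-D3(BJ)/def2-SVP in the gas phase on the substituted carbon at carbon path, 10.0 kcal/mol, is higher than that on the substituted carbon at nitrogen path, 8.9 kcal/mol. On the size of the gap, the blind forecast of 3.0 kcal/mol for the gap by which the substituted carbon at nitrogen path would lie below the other, both barriers taken in electronic energy above the separated molecules at ωB97M-V/def2-TZVP//B3LYP-D3(BJ)/def2-SVP in the gas phase, came out 1.9 kcal/mol too large, which counts as a hit.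

Now to the transition states themselves, where the reacting atoms of either path form a ring of five atoms. For the bonds, a word on the yardstick: the bond orders are of Wiberg's kind, in the IAO basis, at B3LYP-D3(BJ)/def2-SVP. How far have the new bonds come? The transition state is early in both paths.

Take the path that joins C3 to C8 and N9 to C4. C3-C8 stands at 17% of its change in bond order at the transition state of the substituted carbon at carbon path, and N9-C4 stands at 17% of its change in bond order. Put in a single line, at the transition state of the substituted carbon at carbon path, C3-C8 and N9-C4 are about equally far along.

Now the path that joins C3 to C4 and N9 to C8. C3-C4 stands at 18% of its change in bond order at the transition state of the substituted carbon at nitrogen path, and N9-C8 stands at 13% of its change in bond order.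

With both transition states in view, the fork can be settled on the barriers. The substituted carbon at nitrogen path is favoured over the substituted carbon at carbon path, of the paths computed. Between the two transition states, the barrier in electronic energy above the separated molecules at ωB97M-V/def2-TZVP//B3LYP-D3(BJ)/def2-SVP in the gas phase of the substituted carbon at nitrogen path lies 1.1 kcal/mol below that of the substituted carbon at carbon path.

What sets the two transition states apart? On the balance between the two new bonds, the synchronicity at the transition state of the substituted carbon at carbon path, 0.98, is larger than that at the transition state of the substituted carbon at nitrogen path, 0.85. On their overall progress, the mean share of their change in bond order that the two forming bonds have made at the transition state of the substituted carbon at carbon path, 17%, and that at the transition state of the substituted carbon at nitrogen path, 16%, are about the same.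

The product side of each path has its own figure too. The path to the first pyrazole comes to a reaction energy on the substituted carbon at carbon path of -110.1 kcal/mol in electronic energy between the separate, relaxed molecules of the two sides at ωB97M-V/def2-TZVP//B3LYP-D3(BJ)/def2-SVP in the gas phase. The path to the second pyrazole comes to a reaction energy on the substituted carbon at nitrogen path of -111.1 kcal/mol in electronic energy between the separate, relaxed molecules of the two sides at ωB97M-V/def2-TZVP//B3LYP-D3(BJ)/def2-SVP in the gas phase.

One closing check on the same two transition states: the barrier in electronic energy above the separated molecules at B3LYP-D3(BJ)/def2-SVP in the gas phase on the substituted carbon at nitrogen path, 5.6 kcal/mol, is lower than that on the substituted carbon at carbon path, 7.4 kcal/mol.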